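In `CC[C:1](CC)=[C:6]=O.FC(F)(F)[C:2]#[CH:4]>>CC[C:1]1(CC)[C:6](=O)[C:2](C(F)(F)F)=[CH:4]1`, the bonds that have to be made are C1-C4 and C6-C2. As drawn, from left to right, this step is a [2+2] cycloaddition of a ketene with an alkyne to a cyclobutenone. Two molecules stand on the left. The ketene `CC[C:1](=[C:6]=O)CC` has its pair of adjacent double bonds running from C1 through C6 to the oxygen, with C6 as the central carbon. Two ethyl groups sit on C1. The alkyne `[CH:4]#[C:2]C(F)(F)F` is terminal: its triple bond joins C2, which carries the trifluoromethyl group, to C4, which carries the hydrogen. One molecule stands on the right, the cyclobutenone `CC[C:1]1(CC)[CH:4]=[C:2](C(F)(F)F)[C:6]1=O`, whose four-membered ring consists of C1, C4, C2 and C6. The new bond C1-C4 ties the ethyl-bearing carbon of the ketene to the hydrogen-bearing end of the alkyne, and the new bond C6-C2 ties the central carbon of the ketene to the end with the trifluoromethyl group. As drawn, no pair of bonded atoms comes apart entirely. C1-C6 drops to a single bond, and C2-C4, triple on the left, is a double bond on the right. C6 is now the carbonyl carbon of the ring and C1 its saturated carbon. Geometries, harmonic frequencies and energies are all computed at B3LYP-D3(BJ)/def2-SVP in the gas phase; in this class two molecules become one; for both reaction energies the reactant side's energy is taken off the product side's: a difference between the separate, relaxed molecules of the two sides. In electronic energy the reaction energy is -50.3 kcal/mol, with zero-point energy -46.7 kcal/mol: this step's correction comes to +3.6 kcal/mol. The correction is a change in zero-point energy, the energy that every vibration keeps even at absolute zero: two molecules end as one, so free motion has turned into further vibrations, and the product side holds more zero-point energy. Across all classes, over 30,156 computed steps in which two molecules become one (none larger than 28 non-hydrogen atoms), the median of the corrections is +4.5 kcal/mol and four in five fall between +3.4 kcal/mol and +5.6 kcal/mol; for a step whose class is not counted, that gives the rule by the count of molecules: electronic reaction energy plus 4.5 kcal/mol, margin 1.1 kcal/mol. That margin comes from the classes counted, most of them cycloadditions, and holds less often outside them. Counting this class alone, 108 steps give a median correction of +3.9 kcal/mol, four in five between +3.4 kcal/mol and +5.1 kcal/mol; this step's own correction lies inside that range. The class's rule gives a further step's reaction energy with zero-point energy as its electronic reaction energy plus 3.9 kcal/mol, and its margin is 1.2 kcal/mol (how far that range reaches from its median: at least four in five of the counted steps stay within that margin); the margins told here describe the correction's spread, not the reaction energy's accuracy. On this step, by the count of molecules alone, -50.3 kcal/mol plus 4.5 kcal/mol gives -45.8 kcal/mol, which lies 0.9 kcal/mol from the computed -46.7 kcal/mol: inside the count's margin of 1.1 kcal/mol. With the class's median instead, -50.3 kcal/mol plus 3.9 kcal/mol makes -46.4 kcal/mol, 0.3 kcal/mol away from the computed -46.7 kcal/mol, inside the class's margin of 1.2 kcal/mol; on this step the class's rule is the closer of the two.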